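`C[C:2](C)=[N:1]/[C:5](N)=[N:7]/N`

Which bonds have to be made and broken between N1, C2, C5 and N7? Start from the reaction as drawn: `C[C:2](C)=[N:1]/[C:5](N)=[N:7]/N>>C[C:2]1(C)[N:1]=[C:5](N)[N:7]1N`. Steps of two public data sets, computed anew, with the same pattern of forming, breaking and order-changing bonds between the same elements make up its class. Read the left side with me. You have one open chain, and its backbone runs C2, N1, C5, N7. C2 carries two methyl groups and has a double bond to N1. N1 carries no substituent, and its other bond, a single one, goes to C5. C5 bears an amino group and has a double bond to N7. N7 has a single bond to a second amino group. How many double bonds do you count in the backbone? Two, one at each end, with the single bond from N1 to C5 between them.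

What has to happen? Look at the two ends of the backbone. C2 and N7 are unbonded on the left and bonded on the right, so C2-N7 forms, and that is the one new bond. Which bond is broken outright? None: each bond of the left side is still there on the right, and three of them change their order. C2-N1 drops to a single bond. C5-N7 drops to a single bond. C5-N1 rises to a double bond. What about the groups? Both methyl groups stay on C2, one amino group stays on C5 and the other stays on N7. At the saddle point the reacting atoms form a ring of four atoms.

What is new on the right? The product holds a four-membered ring of C2, N1, C5 and N7, with its one double bond between C5 and N1. C2 now bears two methyl groups and two ring nitrogens, and N7 bears three single bonds, to C2, to C5 and to its amino group. Counted from the minimum at the reactant end of the path: electronic energies, gas phase, geometries from B3LYP-D3(BJ)/def2-SVP throughout. From B3LYP/def2-SVP to B3LYP-D3(BJ)/def2-SVP this step's barrier goes from 30.5 kcal/mol to 30.2 kcal/mol: by -0.3 kcal/mol. Over 33 steps of the class, computed alike, that change has a median of -0.2 kcal/mol; its middle eight tenths run from -0.5 kcal/mol to +0.1 kcal/mol: this step lies inside that span. The class's median move, -0.2 kcal/mol, is small: what counts on a next step of this class computed alike is the allowance: the barrier at B3LYP/def2-SVP with the median added came within 0.3 kcal/mol of the barrier at B3LYP-D3(BJ)/def2-SVP in eight of ten or more of these steps. For this step the sum is 30.3 kcal/mol and the barrier at B3LYP-D3(BJ)/def2-SVP 30.2 kcal/mol: 0.1 kcal/mol apart, within the allowance; without the median added the miss is 0.3 kcal/mol; this step is one of the 33 steps counted.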